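The alkene carbons in `C(/[CH:1]=[CH:5]/c1oc2ccccc2n1)(=O)O.C1[CH:2]=[CH:8][CH:6]=[CH:4]1.FC(F)(F)c1cc(cc(c1)C(F)(F)F)NC(=S)NC1CCCCC1>>c12ccccc2nc(o1)[C@@H:5]1[C@H:1]([C@H:2]2[CH:8]=[CH:6][C@@H:4]1C2)C(=O)O.FC(c1cc(C(F)(F)F)cc(c1)NC(=S)NC1CCCCC1)(F)F` each carry a group: C1 bears the carboxylic acid and C5 bears the benzoxazole ring. In the cyclopentadiene, C4 and C2 are the two ends of the diene, and both are joined to the ring's methylene carbon. The aryl cyclohexyl thiourea stands unchanged on both sides of the drawn step, with two N-H groups on its sulfur-bearing carbon. The drawing shows a Diels-Alder reaction of an unsaturated carbonyl compound with a thiourea beside it.

C5-C4 and C1-C2 form. C1-C5 turns into a single bond, as do C4-C6 and C8-C2, and C6-C8 becomes double. In the product the methylene carbon bridges C4 and C2.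

The forecaster saw the structures, the changing bonds, the method and the questions, and no number. The forecaster expected the thiourea to bind the ring nitrogen of the benzoxazole with its two N-H groups. It reasoned that this would make the ring the stronger electron sink. The forecaster concluded that C1 would then be the more electrophilic end and that C1-C2 would be more advanced than C5-C4. It argued that the two acceptors would partly offset each other and that this would limit the gap between the forming bonds. The forecaster judged that a reactive diene and a doubly activated alkene would both help the reaction. It thought that binding to the thiourea would add activation in the gas phase. It expected some added cost from lost conjugation between the alkene and its substituents, and it assumed that association energy would give no help. Behind the energies and coordinates stands OrbMol v2, which is a neural network potential. The potential aims to copy ωB97M-V/def2-TZVPD. A small network taught on similar steps at the potential's target DFT level corrected geometries and energies alike.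

The saddle point has lengths of 2.13 Å for C5-C4 and 2.28 Å for C1-C2 at the saddle point. The forecast of 2.40 Å for C5-C4 turned out 0.27 Å too long. On the other forming bond, the forecast of 2.10 Å for C1-C2 was 0.18 Å too short.

How far have the bonds changed in that structure? GFN2-xTB provided the bond orders, of Wiberg's kind. The two forming bonds show a bond order of 0.35 for C5-C4 in the transition state and a bond order of 0.27 for C1-C2. The alkene bond of the substrate shows a bond order of 1.40 for C1-C5. Within the diene ring, the computed structure shows a bond order of 1.43 for C4-C6, a bond order of 1.41 for C6-C8 and a bond order of 1.47 for C8-C2.

How high is the climb? On energies, values are gas-phase electronic energy, counted from the reactant-side minimum; in that minimum the molecules lie together as one complex. The calculation puts the step at a barrier of 14.5 kcal/mol. The blind guess of 12.0 kcal/mol for the barrier ended up 2.5 kcal/mol too low. Only one starting arrangement and conformer of the partners was followed.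

On the far side of the saddle point, the two new bonds show C5-C4 at 1.57 Å at the path's end and a C1-C2 distance of 1.57 Å at the product end of the path. The step comes with a -23.2 kcal/mol reaction energy between the minima at either end, where the products remain together as one complex. A hydrogen bond that is not drawn joins a hydrogen on nitrogen of the aryl cyclohexyl thiourea to a carbonyl oxygen at all three points. The forecaster's guess that both N-H groups would bind the benzoxazole nitrogen did not hold in the arrangement followed.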